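One swap separates these two reactions: the alkyne `[CH:5]#[CH:8]` has a hydrogen on C8, and `[CH:5]#[C:8]CN` has an aminomethyl group there. Everything else is identical, including the partner `[NH2:4][NH2:6]`. In both reactions that partner hands over two hydrogens in the same step: H6 moves from N6 to C8, H4 moves from N4 to C5, and the reacting atoms form a ring of six atoms at the transition state. Reading the drawn structures, C8-H6 and C5-H4 form, N6-H6 and N4-H4 break, C5-C8 drops from a triple to a double bond, and N6-N4 rises to a double bond. The new group sits directly on C8, an atom that gains a bond. C5 is its neighbour, at the other end of the alkyne.

Questions to keep in front of me. What does a group on a reacting carbon do to the height of the barrier? Does the distance C8-H6 change at the transition state? Does C5-H4, one atom away from the group, shift as well? What happens on the nitrogen side, where the two hydrogens leave? And where does each reaction end?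

Barrier to start with. Unless something else is named, an energy here is an electronic energy at ωB97M-V/def2-TZVP on geometries from B3LYP-D3(BJ)/def2-SVP in the gas phase, and a barrier is counted from the complex of the two partners. From the hydrogen member to the aminomethyl member the barrier in electronic energy above the complex of the two partners at ωB97M-V/def2-TZVP//B3LYP-D3(BJ)/def2-SVP in the gas phase goes up by 4.4 kcal/mol, from 43.6 kcal/mol to 48.0 kcal/mol.

Now the transition states, bond by bond, beginning at the carbon that carries the group. For the new bond at C8, C8-H6 at the transition state of the aminomethyl member, 1.47 Å, is longer than that bond at the transition state of the hydrogen member, 1.42 Å. At the other end of the alkyne, C5-H4 at the transition state of the aminomethyl member, 1.37 Å, is shorter than that bond at the transition state of the hydrogen member, 1.42 Å. Within each member, C8-H6 at the transition state of the hydrogen member, 1.42 Å, and C5-H4, 1.42 Å, are about the same, while C5-H4 at the transition state of the aminomethyl member, 1.37 Å, is shorter than C8-H6, 1.47 Å.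

Lengths give one view of C5-H4; the change in bonding gives another. Bond orders are Wiberg bond orders in the IAO basis, at B3LYP-D3(BJ)/def2-SVP. On that measure, the share of its change in bond order that C5-H4 has made at the transition state of the aminomethyl member, 44%, is larger than that at the transition state of the hydrogen member, 38%.

Then the nitrogen side, with the bond that gives up H4 to C5. Here H4-N4 at the transition state of the hydrogen member, 1.22 Å, is shorter than N4-H4 at the transition state of the aminomethyl member, 1.26 Å. Looking inside each member, N6-H6 at the transition state of the hydrogen member, 1.21 Å, and H4-N4, 1.22 Å, are about the same, while N4-H4 at the transition state of the aminomethyl member, 1.26 Å, is longer than N6-H6, 1.19 Å. For the change in bonding, H4-N4 has made 40% of its change in bond order at the transition state of the hydrogen member, and N4-H4 has made 45% of its change in bond order at the transition state of the aminomethyl member.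

Now H6, the hydrogen that travels from N6 to C8: the two members are about the same in the N6-H6 distance, the share of its change in bond order that C8-H6 has made and the share of its change in bond order that N6-H6 has made, all at the transition state.

Balance inside the hydrogen member: C8-H6 and C5-H4 are about equally far along at the transition state of the hydrogen member, and at the transition state of the hydrogen member, H4-N4 and C5-H4 are about equally far along. Also, N6-H6 and H4-N4 are about equally far along at the transition state of the hydrogen member. The one pair to note for the aminomethyl member is the two bonds of H6: at the transition state of the aminomethyl member, N6-H6 and C8-H6 are about equally far along.

Both reactions end in `[H]/N=N\[H]` beside an alkene, `C=C` in one case and `C=CCN` in the other. At that end of the path, the reaction energy in electronic energy between the minima at the two ends of the path at ωB97M-V/def2-TZVP//B3LYP-D3(BJ)/def2-SVP in the gas phase for the aminomethyl member, -9.2 kcal/mol, is higher than that for the hydrogen member, -13.7 kcal/mol.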